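In `CC(C)/[CH:2]=[S+:4]/[O-:3].OC[C:7]#[CH:1]>>CC(C)[C@@H:2]1[S:4][O:3][C:7](CO)=[CH:1]1` the bonds to be made are C2-C1 and O3-C7. C2-S4 drops to a single bond, and C1-C7, a triple bond in `C#CCO`, stands as a double bond in the product. The step drawn here, read from left to right, is a 1,3-dipolar cycloaddition of a sulfine (a thiocarbonyl oxide) to an alkyne. This sulfine has two forms, and this step starts from the one with the larger group on carbon across from the oxygen; its barrier and reaction energy count from that form alone.

In `CC(C)/[CH:2]=[S+:4]/[O-:3]`, S4 carries the formal positive charge, O3 the formal negative charge, and C2 bears the isopropyl group. In `[CH:1]#[C:7]CO`, C7 bears the hydroxymethyl group and C1 its hydrogen. The atoms C2, S4, O3, C7 and C1 make up the ring of `CC(C)[C@H]1C=C(CO)OS1`, a ring of five atoms. At the saddle point the reacting atoms form a ring of five atoms as well.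

The saddle point and the minima on both sides were optimised at B3LYP-D3(BJ)/def2-SVP in the gas phase, and every other level named below is a single point on those geometries. How high does the saddle point stand above the two molecules? How far below them does the product lie? And how far do these numbers differ from level to level?

What follows is electronic energy at B3LYP-D3(BJ)/def2-SVP in the gas phase, with each barrier counted from the separated molecules, wherever nothing else is named. The step has a 2.6 kcal/mol barrier above the separated molecules, in electronic energy at B3LYP-D3(BJ)/def2-SVP in the gas phase. The whole reaction carries a reaction energy of -69.1 kcal/mol between the separate, relaxed molecules of the two sides, in electronic energy at B3LYP-D3(BJ)/def2-SVP in the gas phase.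

The next level to look at keeps the basis set and leaves out the dispersion term. That level assigns the step a 10.1 kcal/mol barrier above the separated molecules, in electronic energy at B3LYP/def2-SVP//B3LYP-D3(BJ)/def2-SVP in the gas phase. For the whole reaction it has a reaction energy of -61.6 kcal/mol between the separate, relaxed molecules of the two sides, in electronic energy at B3LYP/def2-SVP//B3LYP-D3(BJ)/def2-SVP in the gas phase. At B3LYP-D3(BJ)/def2-SVP, in electronic energy, the D3(BJ) dispersion term lowers the barrier, counted from the separated molecules, by 7.5 kcal/mol.

Two other basis sets follow, with the dispersion term kept. The calculation at B3LYP-D3(BJ)/6-31G(d) comes to a 2.8 kcal/mol barrier above the separated molecules, in electronic energy at B3LYP-D3(BJ)/6-31G(d)//B3LYP-D3(BJ)/def2-SVP in the gas phase. Its figure for the whole reaction is a reaction energy of -67.3 kcal/mol between the separate, relaxed molecules of the two sides, in electronic energy at B3LYP-D3(BJ)/6-31G(d)//B3LYP-D3(BJ)/def2-SVP in the gas phase. Going from B3LYP-D3(BJ)/def2-SVP to B3LYP-D3(BJ)/6-31G(d)//B3LYP-D3(BJ)/def2-SVP, in electronic energy in the gas phase, moves the barrier, counted from the separated molecules, by 0.2 kcal/mol: the two values count as about the same.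

What of B3LYP-D3(BJ)/def2-TZVP? The step there has a 12.5 kcal/mol barrier above the separated molecules, in electronic energy at B3LYP-D3(BJ)/def2-TZVP//B3LYP-D3(BJ)/def2-SVP in the gas phase. The whole reaction comes with a reaction energy of -49.3 kcal/mol between the separate, relaxed molecules of the two sides, in electronic energy at B3LYP-D3(BJ)/def2-TZVP//B3LYP-D3(BJ)/def2-SVP in the gas phase. Going from B3LYP-D3(BJ)/def2-SVP to B3LYP-D3(BJ)/def2-TZVP//B3LYP-D3(BJ)/def2-SVP, in electronic energy in the gas phase, raises the barrier, counted from the separated molecules, by 9.9 kcal/mol.

One further functional closes the series, in ωB97M-V/def2-TZVP. The saddle point now stands at a 15.9 kcal/mol barrier above the separated molecules, in electronic energy at ωB97M-V/def2-TZVP//B3LYP-D3(BJ)/def2-SVP in the gas phase. The two sides of the reaction are set apart by a reaction energy of -55.9 kcal/mol between the separate, relaxed molecules of the two sides, in electronic energy at ωB97M-V/def2-TZVP//B3LYP-D3(BJ)/def2-SVP in the gas phase. Going from B3LYP-D3(BJ)/def2-SVP to ωB97M-V/def2-TZVP//B3LYP-D3(BJ)/def2-SVP, in electronic energy in the gas phase, raises the barrier, counted from the separated molecules, by 13.3 kcal/mol.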